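Seeing the two structures side by side, the forecaster thought at once of a single-step cycloaddition, with the five-membered ring expected to supply four carbons and the alkene two. Let us keep that on the board and write down the players. In our naming, partner A is `[cH:8]1[cH:3][cH:5]o[cH:2]1`, which bears C2, C3, C5 and C8, and partner B is `CO/[CH:7]=[CH:9]/[N+](=O)[O-]`, which bears C7 and C9. From the drawing alone we can read what has to happen. C5-C7 forms and C2-C9 forms, the ring oxygen stays where it is as a bridge, and the product `CO[C@H:7]1[C@H:9]([N+](=O)[O-])[C@@H:2]2[CH:8]=[CH:3][C@H:5]1O2` carries the methoxy group on C7 and the nitro group on C9.

Now the reasoning toward the barrier. The forecaster reasoned that the ring would be a sluggish four-carbon partner. It reasoned that the nitro group on C9 should pull the alkene's acceptor orbital down and make up for much of that reluctance. The methoxy group on C7 was expected to offset the nitro group in part, so the forecaster concluded that the climb would be moderate.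

Then the geometry. The forecaster argued that the ring's terminus should attack C7, the carbon remote from the nitro group, because the acceptor orbital was thought to be concentrated there. It reasoned that bonding at C7 would push negative charge onto C9, where the nitro group could take it up. So C5-C7 was expected to be the tighter contact at the saddle point, and C2-C9 was expected to be much the longer one. With one contact tight and the other long, the forecaster judged that the transition state would sit midway between the two sides.

That is the forecast; we wipe that side of the board and turn to the optimised saddle point. The reacting atoms form a ring of six atoms there, in the endo arrangement, and the vibrational analysis shows a single imaginary frequency of 508i cm-1. We start with the contact at the methoxy-bearing carbon, where the structure has C5-C7 at 1.88 Å at the transition state. On this distance, the forecast of 2.05 Å for C5-C7 came out 0.17 Å too long. At the nitro-bearing carbon we find C2-C9 at 2.27 Å. The forecast of 2.65 Å for C2-C9 came out 0.38 Å too long.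

Distances are one measure of progress, bond orders another, and we need a convention for those: the bond orders are of Wiberg's kind, in the IAO basis, at B3LYP-D3(BJ)/def2-SVP. By that measure C5-C7 stands at 62% of its change in bond order at the transition state, and C2-C9 stands at 37% of its change in bond order. We can also ask for the mean of the pair: on average the two forming bonds stand at 50% of their change in bond order. As to where the saddle point lies between the two sides, the blind forecast that the transition state would be central holds: the saddle point is central.

What remains is the height of the climb, and before we write any energy down we fix the convention: unless something else is named, an energy here is an electronic energy at ωB97M-V/def2-TZVP on geometries from B3LYP-D3(BJ)/def2-SVP in the gas phase, and a barrier is counted from the separated molecules. A decomposition is available at the level of the geometry: the 25.0 kcal/mol of electronic energy to distort partner A, the 22.0 kcal/mol of electronic energy to distort partner B and the electronic interaction energy of -26.4 kcal/mol between them add up to the barrier of 20.6 kcal/mol in electronic energy above the separated molecules at B3LYP-D3(BJ)/def2-SVP in the gas phase. For the number we want to compare, the calculation gives a barrier in electronic energy above the separated molecules at ωB97M-V/def2-TZVP//B3LYP-D3(BJ)/def2-SVP in the gas phase that comes to 24.0 kcal/mol. Against that value, the blind forecast of 17.0 kcal/mol for the barrier in electronic energy above the separated molecules at ωB97M-V/def2-TZVP//B3LYP-D3(BJ)/def2-SVP in the gas phase came out 7.0 kcal/mol too low.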